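Student: Which bonds have to be made and broken in `[CH2:3]=[N+:6]=[N-:2].CS[CH:7]=[CH2:8]>>CS[C@H:7]1[N:2]=[N:6][CH2:3][CH2:8]1`, and what sits at the atoms that take part?

Tutor: C3-C8 and N2-C7 are the two bonds to make. The step drawn here, read from left to right, is a 1,3-dipolar cycloaddition of a diazo compound to an alkene. As for what goes, C3-N6 drops to a single bond and C8-C7 drops to a single bond: one bond of each of these drawn double bonds is gone. The left side holds two molecules. The diazo compound is a chain of three heavy atoms: C3, a methylene end, double-bonded to N6, which carries the formal plus charge, and N2 at the end, with the formal minus charge. The alkene is a methyl vinyl sulfide: C8 is its methylene end, and C7 bears one hydrogen and the sulfur of the methylthio group. On the right stands one molecule, a five-membered ring running C7, N2, N6, C3, C8, with a double bond between N2 and N6. Both formal charges are gone. C7 is now a stereocentre, drawn as one configuration.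

Reaction energies are differences between the separate, relaxed molecules of the two sides; the energies are electronic, in the gas phase; only the level of the energy changes: the geometries are those of B3LYP-D3(BJ)/def2-SVP. From B3LYP-D3(BJ)/def2-SVP to B3LYP-D3(BJ)/def2-TZVP this step's reaction energy goes from -34.2 kcal/mol to -30.2 kcal/mol: the reaction energy shifts by +4.0 kcal/mol. Within the class, over 719 counted steps, shifts run from +3.8 kcal/mol to +6.3 kcal/mol in eight cases of ten, with a median of +4.7 kcal/mol; this step is among those counted and lies inside that span. With a further step of this class in hand, its reaction energy at B3LYP-D3(BJ)/def2-SVP plus 4.7 kcal/mol stands for the one at B3LYP-D3(BJ)/def2-TZVP, give or take 1.6 kcal/mol (how far the span above reaches from its median); the margin tells how well the one level can stand in for the other in this class, not how accurate either is. On this step: -34.2 kcal/mol plus 4.7 kcal/mol gives -29.5 kcal/mol; at B3LYP-D3(BJ)/def2-TZVP the calculation gives -30.2 kcal/mol, 0.7 kcal/mol away, inside the margin. For steps of this kind the more reliable ωB97M-V/def2-TZVP puts the reaction energy about 11 kcal/mol lower than B3LYP-D3(BJ)/def2-TZVP does, which would make it about -41 kcal/mol for this step.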